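`O=[c:9]1[o:1][c:7](-c2ccc(-c3ccoc3)cc2)[n:3][s:6]1`

The bonds to find are C7-O1 and S6-C9, in `O=[c:9]1[o:1][c:7](-c2ccc(-c3ccoc3)cc2)[n:3][s:6]1>>O=[C:9]=[O:1].c1cc(-c2ccc([C:7]#[N+:3][S-:6])cc2)co1`. As drawn, from left to right, this step is a loss of carbon dioxide from a 1,3,4-oxathiazol-2-one to a nitrile sulfide. Those two bonds break, and no new bond joins atoms that start apart. What is the reactant? It is built on a five-membered ring, `O=[c:9]1[o:1][c:7](-c2ccc(-c3ccoc3)cc2)[n:3][s:6]1`. Walk around it and you meet C9, O1, C7, N3 and S6, and then C9 again. What sits at C9? It has O1 on one side and S6 on the other, and it carries a carbonyl oxygen outside the ring. And at C7? Its ring neighbours are O1 and N3, and outside the ring it bears a benzene ring. At the opposite position, that benzene ring carries a furan ring, attached through a carbon that is not next to the furan oxygen. N3 and S6 have nothing beyond their ring neighbours, and you will find no hydrogen on any of the five ring atoms. Where does the ring open? C7-O1 and S6-C9 lie on either side of the C9 and O1 pair, and the nitrogen-sulfur bond stays. What is new in the products? In `O=[C:9]=[O:1]`, C9-O1 is drawn as a double bond, and C9 bears two doubly bonded oxygens. In `[S-:6][N+:3]#[C:7]c1ccc(-c2ccoc2)cc1`, the five-membered ring is gone: C7-N3 is drawn as a triple bond, N3 has a formal positive charge, and S6 ends the chain with a formal negative charge. The benzene and furan rings are drawn the same on both sides of the arrow. Gas phase, electronic energies, barriers from the reactant at its lowest located minimum; the geometries come from B3LYP-D3(BJ)/def2-SVP. 40.1 kcal/mol at M06-2X/def2-TZVP, 41.2 kcal/mol at ωB97M-V/def2-TZVP: this step's barrier moves by +1.1 kcal/mol between the two. For that change the class's median is +1.1 kcal/mol over 170 steps computed alike; eight of ten lie between +0.7 kcal/mol and +1.2 kcal/mol; this step lies inside that span. The barrier at M06-2X/def2-TZVP with the class's median added came within 0.4 kcal/mol of the barrier at ωB97M-V/def2-TZVP in eight of ten or more of these steps: allow for as much on a next step of the class. On this step itself 40.1 kcal/mol with the median added gives 41.2 kcal/mol, 0.0 kcal/mol from the 41.2 kcal/mol at ωB97M-V/def2-TZVP: within that allowance; with nothing added the two barriers lie 1.1 kcal/mol apart; this step is one of the 170 steps counted.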